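Notes to self, starting from the drawing: `Clc1ccccc1[N:5]=[N+:4]=[N-:3].C[C:6](C)=[CH2:2]>>C[C:6]1(C)[N:5](c2ccccc2Cl)[N:4]=[N:3][CH2:2]1`. N5 of the azide `[N-:3]=[N+:4]=[N:5]c1ccccc1Cl` carries an aryl ring, with a chlorine on the ring carbon neighbouring the one bonded to N5; C6 of the alkene `[CH2:2]=[C:6](C)C` carries two methyl groups, and C2 is a methylene end. As drawn, from left to right, this step is a 1,3-dipolar cycloaddition of an azide to an alkene.

The left side has two separate molecules. The azide is a chain of three nitrogens, N5, N4 and N3, drawn with a double bond on each side of N4, a plus charge on N4 and a minus charge on N3. The alkene has one double bond, between C6 and C2, and no charged atom. The right side has one neutral molecule, `C[C:6]1(C)[CH2:2][N:3]=[N:4][N:5]1c1ccccc1Cl`, with a five-membered ring of three nitrogens and two carbons, running N5, N4, N3, C2, C6 and back to N5. Two bonds are new: N5-C6 forms and N3-C2 forms. N5-N4 drops to a single bond, and C6-C2 drops to a single bond. The ring's one double bond lies between N3 and N4, and the formal charges of the azide are gone.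

The energies are electronic, in the gas phase; one set of geometries, optimised at B3LYP-D3(BJ)/def2-SVP, serves both levels; each reaction energy is taken between the separate, relaxed molecules of the two sides. From B3LYP/def2-SVP to B3LYP-D3(BJ)/def2-SVP this step's reaction energy goes from -16.4 kcal/mol to -25.8 kcal/mol: the reaction energy shifts by -9.4 kcal/mol. Over 636 counted steps of this class, the same change of level shifts the reaction energy by -7.5 kcal/mol in the median, by -9.2 kcal/mol to -6.0 kcal/mol in eight of ten; this step, one of those counted, lies under that span. For a further step of this class, its reaction energy at B3LYP/def2-SVP less 7.5 kcal/mol stands for the one at B3LYP-D3(BJ)/def2-SVP; the margin is 1.7 kcal/mol, as far as that span reaches from the median; that margin is on the change of level alone. On this step: -16.4 kcal/mol less 7.5 kcal/mol gives -23.9 kcal/mol, where B3LYP-D3(BJ)/def2-SVP gives -25.8 kcal/mol, 1.9 kcal/mol away, outside the margin.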